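`C[N-:3][N+:4]#[C:8]C(F)(F)F.[CH:1]#[CH:9]>>C[n:3]1[n:4][c:8](C(F)(F)F)[cH:1][cH:9]1`

`CC[C:8]#[N+:4][N-:3]C.[CH:1]#[CH:9]>>CC[c:8]1[n:4][n:3](C)[cH:9][cH:1]1`

The two reactions drawn here belong to one class: read from left to right, each is a 1,3-dipolar cycloaddition of a nitrile imine to an alkyne.

The single change between the two structures is the group on C8: the trifluoromethyl member carries a trifluoromethyl group there, the ethyl member an ethyl group. The rest of the drawing is common to both members. The nitrile imine is a chain of three reacting atoms, C8, N4 and N3, with a triple bond between C8 and N4, a positive formal charge on N4, a negative formal charge on N3 and a methyl group on N3. Its partner is ethyne, whose carbons C1 and C9 are joined by a triple bond and each bear one hydrogen. Two bonds form, C8-C1 and N3-C9, one at each end of the chain. No bond breaks as drawn: C8-N4 and C1-C9 remain as bonds of the new ring, their triple bonds gone. The varied group stands directly on a reacting atom, C8, which gains a bond. The products are pyrazoles, five-membered rings running N3, N4, C8, C1, C9, with the methyl group still on N3 and one hydrogen on each of C1 and C9.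

The energies at both levels rest on the geometries optimised at B3LYP-D3(BJ)/def2-SVP; a barrier means, for both members, the height above the separated molecules; electronic energy and the gas phase apply to every barrier here; a gap is called only where it is larger than 1.0 kcal/mol.

The barriers at M06-2X/def2-TZVP are 9.1 kcal/mol for the trifluoromethyl member and 7.9 kcal/mol for the ethyl member: the two lie 1.2 kcal/mol apart, and the ethyl member has the lower barrier.

At ωB97M-V/def2-TZVP the barrier is 7.7 kcal/mol for the trifluoromethyl member and 6.7 kcal/mol for the ethyl member; at 1.0 kcal/mol apart the two are too close to call.

The change from M06-2X/def2-TZVP to ωB97M-V/def2-TZVP moves the trifluoromethyl member's barrier by -1.4 kcal/mol and the ethyl member's by -1.2 kcal/mol; the ethyl member's barrier less the trifluoromethyl member's makes a gap of -1.2 kcal/mol before the change and of -1.0 kcal/mol after, a move of 0.2 kcal/mol.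

Taking the counted pairs of the class together, 97 pairs of 120 reactions, the median size of a barrier's move is 1.6 kcal/mol, that of a gap's move 0.2 kcal/mol; 0.6 kcal/mol or less is the move of eight gaps in ten; among the 60 pairs with a called gap at M06-2X/def2-TZVP the order is the same at ωB97M-V/def2-TZVP for 56, the other way round for none and too close to call for 4; this pair is one of those counted.

As for a further pair of this class, take the gap at M06-2X/def2-TZVP as the estimate of the gap at ωB97M-V/def2-TZVP, usually to within 0.6 kcal/mol; a barrier by itself moves by 1.6 kcal/mol in the median, at least twice as far as a gap (0.2 kcal/mol); what is counted is what the change of level does to a pair's gap, not the error of either level.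

This pair's own move of the gap, 0.2 kcal/mol, lies within the 0.6 kcal/mol that covers eight cases of ten; the pair's order, called at M06-2X/def2-TZVP, comes too close to call at ωB97M-V/def2-TZVP.

How often such an estimate holds was counted on some computed cases of the class; for further cases it may hold less often.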